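The 4-pyridyl member: `C[CH2:8][OH:7].C/[N:5]=[CH:6]/c1ccncc1>>C[CH:8]=[O:7].C[NH:5][CH2:6]c1ccncc1`

The 3-pyridyl member: `C[CH2:8][OH:7].C/[N:5]=[CH:6]/c1cccnc1>>C[CH:8]=[O:7].C[NH:5][CH2:6]c1cccnc1`

The pair shown is made of two reactions of a single class: from left to right as drawn, an uncatalysed transfer of two hydrogens from an alcohol to an imine each time.

One change separates the two: the group on C6 is a 4-pyridyl group in the 4-pyridyl member and a 3-pyridyl group in the 3-pyridyl member. In both members the left-hand side holds ethanol and an imine, and the right-hand side holds acetaldehyde and a secondary amine. New on the right-hand side are H8-C6 and H7-N5. Gone from the left-hand side are H8-C8 and O7-H7. C8-O7 rises to a double bond, and C6-N5 drops to a single bond. On each side the group sits directly on C6, an atom whose bonds change, and is joined to it through a ring carbon. The ring nitrogen is further off, and its own bonds stay as drawn. In the 4-pyridyl member two ring carbons lie between that nitrogen and the ring carbon joined to C6, on either side of the ring. In the 3-pyridyl member one ring carbon lies between them on one side and three on the other.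

For both members the reaction energy is taken between the separate, relaxed molecules of the two sides, right-hand side less left-hand side; neither the kind of energy nor the medium changes: each number is an electronic reaction energy in the gas phase; two reaction energies within 1.0 kcal/mol of each other are too close to call; otherwise the more negative one is named as the lower; the same structures, those optimised at B3LYP-D3(BJ)/def2-SVP, are used at both levels.

The 4-pyridyl member has a reaction energy of -3.8 kcal/mol at B3LYP-D3(BJ)/def2-SVP, the 3-pyridyl member one of -2.7 kcal/mol; the two differ by 1.1 kcal/mol, with the 4-pyridyl member the lower.

At ωB97M-V/def2-TZVP the 4-pyridyl member shows a reaction energy of -3.8 kcal/mol, the 3-pyridyl member one of -2.5 kcal/mol: a difference of 1.3 kcal/mol, and the 4-pyridyl member lies lower.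

The 3-pyridyl member's reaction energy less the 4-pyridyl member's equals the energy of an exchange on paper, in which the 3-pyridyl member's reaction runs forwards and the 4-pyridyl member's backwards.

As the level changes, the 4-pyridyl member's reaction energy shifts by 0.0 kcal/mol, the 3-pyridyl member's by +0.2 kcal/mol; the difference was +1.1 kcal/mol and becomes +1.3 kcal/mol: a change of 0.2 kcal/mol.

Within the class (166 counted pairs from 154 reactions), a pair's difference changes by a median of 0.7 kcal/mol, against 1.7 kcal/mol for a reaction energy alone, both as sizes; in eight pairs out of ten the change is 1.3 kcal/mol or less; a lower member can be named at B3LYP-D3(BJ)/def2-SVP in 111 pairs: at ωB97M-V/def2-TZVP the same member is lower in 106, the other in none, and the call is too close in 5; that count includes this pair.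

Given a further pair from this class, carry the difference at B3LYP-D3(BJ)/def2-SVP over unchanged; eight times out of ten the difference at ωB97M-V/def2-TZVP lies within 1.3 kcal/mol of that; the ranking is kept in 106 of 111 ranked pairs; for a single reaction energy the median shift is 1.7 kcal/mol, two times the difference's 0.7 kcal/mol or more; the 1.3 kcal/mol reflects how the differences scatter, not how accurate either level is.

The rule, applied to this pair, misses by 0.2 kcal/mol, within the 1.3 kcal/mol allowed; the 4-pyridyl member stays the lower member, at B3LYP-D3(BJ)/def2-SVP and at ωB97M-V/def2-TZVP.

How often such an estimate holds was counted on some computed cases of the class; for further cases it may hold less often.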